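`O=[C:1]([CH:3]=[N+:9]=[N-:8])[CH2:5]C1OCCO1>>[N:8]#[N:9].O=[C:1]=[CH:3][CH2:5]C1OCCO1`

`Br[CH2:5][C:1]([CH:3]=[N+:9]=[N-:8])=[O:7]>>[N:8]#[N:9].Br[CH2:5][CH:3]=[C:1]=[O:7]`

As drawn, from left to right, either reaction is a Wolff rearrangement.

The single change between the two structures is the group on C5: a 1,3-dioxolan-2-yl ring in the 1,3-dioxolan-2-yl member, a bromine atom in the bromo member. That ring has five atoms, two of them oxygen, and it is attached through the carbon between those oxygens. The rest of the reactant is common to both. Each is a diazo ketone: the carbonyl carbon C1 is bonded to the methylene carbon C5 and to the diazo carbon C3, which bears one hydrogen and the nitrogen chain N9-N8, with the formal positive charge on N9 and the formal negative charge on N8. In both reactions the C3-N9 bond breaks, the C5-C1 bond breaks and the C5-C3 bond forms. The C5 methylene group thus shifts from C1 to C3, C1-C3 rises to a double bond, and N8-N9 rises to a triple bond. The varied group therefore sits directly on the migrating carbon, an atom that exchanges one bond partner for another. The products are molecular nitrogen, made of N8 and N9, and a ketene in which C1 is doubly bonded to oxygen and to C3, while C3 carries one hydrogen and C5, with the varied group still on C5.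

Both members' barriers are counted from the reactant at its lowest located minimum; gaps of 1.0 kcal/mol or less are left uncalled; every barrier below is computed at B3LYP-D3(BJ)/def2-SVP in the gas phase; the geometries come from B3LYP-D3(BJ)/def2-SVP for both kinds of energy, the harmonic frequencies from the same level; to get the zero-point-corrected energy, the harmonic vibrations' zero-point energy is added to the electronic energy.

In electronic energy the barrier is 44.4 kcal/mol for the 1,3-dioxolan-2-yl member and 46.7 kcal/mol for the bromo member; between the two lies a gap of 2.3 kcal/mol, the 1,3-dioxolan-2-yl member being the lower.

In the zero-point-corrected energy one finds a barrier of 40.4 kcal/mol for the 1,3-dioxolan-2-yl member and of 42.9 kcal/mol for the bromo member; the gap is 2.5 kcal/mol, and the lower barrier is the 1,3-dioxolan-2-yl member's.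

The barriers move by -4.0 kcal/mol for the 1,3-dioxolan-2-yl member and by -3.8 kcal/mol for the bromo member between electronic energy and the zero-point-corrected energy; the gap between the two, counted as the bromo member's barrier less the 1,3-dioxolan-2-yl member's, changes from +2.3 kcal/mol to +2.5 kcal/mol, by 0.2 kcal/mol.

For the 135 pairs counted in this class, which 108 reactions make up, the same change of the kind of energy moves a barrier by 3.7 kcal/mol in the median and a pair's gap by 0.2 kcal/mol, sizes without sign; eight of ten gaps move by 0.4 kcal/mol or less; the order that is called in electronic energy, in 64 pairs, stands in the zero-point-corrected energy in 54, is turned round in none and is too close to call in 10; this pair is one of those counted.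

When a further pair of the class is taken up, the gap in electronic energy carries over to the zero-point-corrected energy as it is, within 0.4 kcal/mol in eight cases of ten; against a gap's 0.2 kcal/mol, a barrier's own median move is 3.7 kcal/mol: twice as much or more; what is counted is what the change of the kind of energy does to a pair's gap, not the error of the harmonic treatment.

Worked on this pair: a move of 0.2 kcal/mol, within the allowance of 0.4 kcal/mol; the pair's order holds: the 1,3-dioxolan-2-yl member has the lower barrier in electronic energy and in the zero-point-corrected energy.

How often such an estimate holds was counted on some computed cases of the class; for further cases it may hold less often.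

Outside that comparison, on the same geometries, the more reliable ωB97M-V/def2-TZVP gives electronic barriers of 32.4 kcal/mol for the 1,3-dioxolan-2-yl member and 36.3 kcal/mol for the bromo member.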